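Start with what sits on the reacting atoms. The three-nitrogen partner `C/[N:9]=[N+:3](\C)[N-:6]C(C)=O` has a chain N6, N3, N9. N6 carries the acetyl group and the formal negative charge. N3 in the middle carries a methyl group and the formal positive charge. N9 at the other end carries a methyl group and a double bond to N3. The second partner, `C[C:1]#[C:7]C(F)(F)F`, is an internal alkyne with a methyl group on C1 and a trifluoromethyl group on C7. Each end of the chain can meet either alkyne carbon, and both ways give a ring of five atoms, three nitrogens and two carbons, with the acetyl group still on N6.

In path 1, N9-C1 forms and N6-C7 forms, and the product is `CC(=O)[N:6]1[C:7](C(F)(F)F)=[C:1](C)[N:9](C)[N:3]1C`, with the trifluoromethyl group on the ring carbon next to the acetylated nitrogen. In path 2, N9-C7 forms and N6-C1 forms, and the product is `CC(=O)[N:6]1[C:1](C)=[C:7](C(F)(F)F)[N:9](C)[N:3]1C`, with the methyl-bearing ring carbon next to the acetylated nitrogen and the trifluoromethyl-bearing carbon next to N9. The remaining changes are common to both: N9-N3 drops to a single bond, and the carbon-carbon triple bond of the alkyne ends up as a double bond in the ring. Two bonds form either way, so the fork comes down to which end of the chain goes to which carbon.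

Before any numbers, the forecaster reasoned that the nitrogen chain would be the electron-rich partner and the alkyne the electron-poor one. It reasoned that the main interaction should run from the filled orbital of the chain to the empty orbital of the alkyne. The forecaster judged that N6 would be the more nucleophilic end, although the acetyl group should pull some density away from it. It thought that the trifluoromethyl group should polarise the triple bond and leave C1 as the more electrophilic carbon. The forecaster argued that the best match should therefore be N6 with C1 and N9 with C7. It pictured the acetyl group on N6 pressing against the trifluoromethyl group on C7 in path 1, whereas path 2 would set the acetyl group beside the methyl on C1. The forecaster expected that path 2 would have the lower barrier, and it guessed at the size of the gap as well.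

Energies are given in electronic energy at ωB97M-V/def2-TZVP//B3LYP-D3(BJ)/def2-SVP in the gas phase, unless something else is named, and a barrier is counted from the separated molecules. On the order of the two paths, the blind forecast that path 2 would have the lower barrier holds: the barrier in electronic energy above the separated molecules at ωB97M-V/def2-TZVP//B3LYP-D3(BJ)/def2-SVP in the gas phase on path 2, 7.0 kcal/mol, is lower than that on path 1, 14.5 kcal/mol. The blind forecast of 2.0 kcal/mol for the gap by which path 2 would lie below the other, both barriers taken in electronic energy above the separated molecules at ωB97M-V/def2-TZVP//B3LYP-D3(BJ)/def2-SVP in the gas phase, came out 5.5 kcal/mol too small.

Now to the two saddle points, one path at a time. Path 1 shows N9-C1 at 2.13 Å and N6-C7 at 2.19 Å at the transition state of path 1. To judge how far each new bond has come, bond orders are Wiberg bond orders in the IAO basis, at B3LYP-D3(BJ)/def2-SVP. At the transition state of path 1, N9-C1 and N6-C7 are about equally far along. Path 2 swaps the partners, with each end of the chain now reaching for the other alkyne carbon. Its saddle point shows N9-C7 at 2.17 Å and N6-C1 at 2.20 Å at the transition state of path 2. N9-C7 and N6-C1 are about equally far along at the transition state of path 2. Setting the two side by side, the two paths are about the same in the mean share of their change in bond order that the two forming bonds have made and the synchronicity, all at the transition state. As to where the saddle point sits along each path, the transition state is early in both paths.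

Back to the barriers. Setting the two paths against each other, the barrier in electronic energy above the separated molecules at ωB97M-V/def2-TZVP//B3LYP-D3(BJ)/def2-SVP in the gas phase of path 2 lies 7.5 kcal/mol below that of path 1. Path 2 is favoured over path 1, of the paths computed.

The two ring products differ in where the methyl and trifluoromethyl groups sit. For these products, the reaction energy in electronic energy between the separate, relaxed molecules of the two sides at ωB97M-V/def2-TZVP//B3LYP-D3(BJ)/def2-SVP in the gas phase on path 1, -61.4 kcal/mol, is higher than that on path 2, -67.6 kcal/mol. For the method that produced the geometries, the barrier in electronic energy above the separated molecules at B3LYP-D3(BJ)/def2-SVP in the gas phase on path 1, 7.0 kcal/mol, is higher than that on path 2, 0.6 kcal/mol.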